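In `C[O:7][CH2:2][C:4]#[CH:3]>>C[O:7][CH:3]=[C:4]=[CH2:2]` you have to make O7-C3 and break O7-C2. A class here gathers steps in which the same bonds change; in this step a carbon-oxygen bond forms, a carbon-oxygen bond breaks, a carbon-carbon single bond becomes a double bond and a carbon-carbon triple bond becomes a double bond; its fellow members are steps that start from one molecule, from two public data sets, recomputed here. In the steps of one class the same bonds change and the same ones share an atom; the members have at most 8 non-hydrogen atoms.

What are you looking at in the reactant? It is an ether: O7 carries a methyl group on one side and the methylene carbon C2 on the other, and C2 is joined to C4, one end of a carbon-carbon triple bond. Where does that triple bond end? At C3, a terminal carbon with one hydrogen on it. C4 carries no hydrogen, and C2 carries two. Which atom does the oxygen have to reach? Count along the chain: C3 stands two bonds away from C2, with C4 between them. Now the carbon skeleton: C4-C3 drops to a double bond, and C2-C4 rises to a double bond. How many atoms make up the ring at the saddle point? Four: O7, C2, C4 and C3 form a ring of four atoms. And what is new in the product? It is an allene, with two carbon-carbon double bonds meeting at C4, a methylene end at C2, and the methoxy oxygen O7 on C3, the carbon with one hydrogen.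

Counted from the minimum at the reactant end of the path: electronic energies, gas phase, geometries from B3LYP-D3(BJ)/def2-SVP throughout. -0.6 kcal/mol: by so much this step's barrier moves from B3LYP/def2-SVP, 68.0 kcal/mol, to B3LYP-D3(BJ)/def2-SVP, 67.4 kcal/mol. The 34 steps of its class computed alike show -0.8 kcal/mol in the median for that change, eight of ten between -1.4 kcal/mol and -0.5 kcal/mol: this step lies inside that span. For a next step computed alike expect the barrier at B3LYP-D3(BJ)/def2-SVP within 0.6 kcal/mol of its barrier at B3LYP/def2-SVP plus the class's median: the sum lay that near in eight of ten or more of the steps counted. Taken as it is, this step's barrier at B3LYP/def2-SVP misses the one at B3LYP-D3(BJ)/def2-SVP by 0.6 kcal/mol; the class's median added gives a sum of 67.2 kcal/mol, 0.2 kcal/mol away: within the allowance. This step belongs to the 34 steps counted.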